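`CC[C@@:2]1(c2ccc(C(C)=O)cc2)[CH2:8][C:9](=O)[O:3]1`

Which bonds among C2, O3, C8 and C9 have to be made and which broken in `CC[C@@:2]1(c2ccc(C(C)=O)cc2)[CH2:8][C:9](=O)[O:3]1>>CC[C:2](c1ccc(C(C)=O)cc1)=[CH2:8].O=[C:9]=[O:3]`?

As drawn, from left to right, this step is a loss of carbon dioxide from a beta-lactone ([2+2] cycloreversion to an alkene).

Start with the left side, where one molecule stands. Its ring has four atoms: C2, C8, C9 and O3, in that order, with O3 bonded back to C2. C9 is the carbonyl carbon of the lactone: it has a single bond to C8, a single bond to O3 and a double bond to an oxygen outside the ring. C8 is a methylene carbon between C2 and C9 and carries two hydrogens. C2 carries no hydrogen. Its four bonds go to O3, C8, an ethyl group and a benzene ring, and that benzene ring has an acetyl group para to C2. As drawn, C2 is a stereocentre.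

Now the changes. Two bonds break: C8-C9 and C2-O3, two ring bonds that share no atom. The other two ring bonds stay, and each rises to a double bond: C8-C2 and O3-C9. No pair of atoms that is unbonded on the left is bonded on the right, so nothing has to be made from scratch. The ethyl group, the benzene ring with its acetyl group, the two hydrogens on C8 and the carbonyl oxygen on C9 are outside the list of changes.

Two molecules stand on the right. In the alkene `[CH2:8]=[C:2](CC)c1ccc(C(C)=O)cc1`, the new double bond joins C2, which bears the ethyl group and the benzene ring and is no stereocentre now, to C8, a methylene end. In `O=[C:9]=[O:3]`, C9 bears two double bonds to oxygen.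

Counted from the reactant at its lowest located minimum; in this class one molecule passes through the saddle point; all at B3LYP-D3(BJ)/def2-SVP in the gas phase, the geometries and harmonic frequencies too.

Vibrations keep half a quantum each even at absolute zero: the zero-point energy; its change on the way to the saddle point goes into the barrier.

The barrier goes from 32.9 kcal/mol in electronic energy to 30.9 kcal/mol with zero-point energy: by -2.0 kcal/mol.

In the 170 reactions counted for this class the median correction is -2.4 kcal/mol, four in five from -2.8 kcal/mol to -2.0 kcal/mol.

A margin of 0.4 kcal/mol around the electronic barrier less 2.4 kcal/mol took in at least four in five of these reactions: keep it for a further reaction.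

For this reaction the median correction gives 30.5 kcal/mol, the computed barrier 30.9 kcal/mol: a gap of 0.4 kcal/mol, inside the margin.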